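At the reactant end of the path nothing has moved yet: all the atoms still belong to one molecule, `COC(=O)CC[CH2:8][c:3]1[n:2][o:5][c:6](=O)[o:7]1`. The step as drawn runs `COC(=O)CC[CH2:8][c:3]1[n:2][o:5][c:6](=O)[o:7]1>>COC(=O)CC[CH2:8][N:2]=[C:3]=[O:7].O=[C:6]=[O:5]`. As drawn, from left to right, this step is a loss of carbon dioxide from a dioxazolone to an isocyanate (the Lossen type).

Take the starting material in two parts. One part is a five-membered ring made of one nitrogen, two oxygens and two carbons. The other part is a saturated chain that ends in an ester group.

Now go round the ring atom by atom. C3 carries the chain through its methylene end, C8, and is bonded to N2 and O7. N2 is bonded to O5, O5 to C6, C6 to O7. C6 is the carbonyl carbon of the ring: it bears a doubly bonded oxygen outside the ring, which has no label and stays on C6 throughout. C8 is a plain methylene carbon with two hydrogens and no branch on it. Beyond C8 the chain runs through two further methylene groups to the ester carbonyl, and a methoxy group caps the ester.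

Next comes the bookkeeping. Three bonds break: C8-C3, N2-O5 and C6-O7. One bond forms: C8-N2. The methylene end of the chain thus leaves C3 and ends up on N2, the ring atom next door.

One molecule goes in and two come out, and every atom of the starting material turns up in one of them. The first fragment holds N2, C3 and O7, with the chain now on N2: this is the isocyanate `COC(=O)CC[CH2:8][N:2]=[C:3]=[O:7]`. In it, C3 is bonded to N2 and O7 alone, and C3-O7 rises to a double bond. The bond C3-N2 is present at both ends of the step. The second fragment holds C6, O5 and the unlabelled oxygen: this is carbon dioxide, `O=[C:6]=[O:5]`, and in it O5-C6 rises to a double bond.

All four of the bonds that form or break touch ring atoms, and the ester group takes part in none of them.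

How far a bond has come means the share that it has made of its change in Wiberg bond order between the path's two ends; energies are electronic, at B3LYP-D3(BJ)/def2-SVP, in the gas phase, counted from the minimum at the reactant end of the path. 40.2 kcal/mol is the barrier, -44.7 kcal/mol the reaction energy. At the saddle point C8-N2 measures 2.20 Å (bond order 0.15), C8-C3 measures 1.57 Å (bond order 0.81), N2-O5 measures 1.94 Å (bond order 0.34) and C6-O7 measures 2.20 Å (bond order 0.16). On the mean the four forming and breaking bonds have come 46% of their way at the saddle point; the 65 steps of its class computed alike show a median of 45%, eight of ten between 44% and 46%: this step lies at the upper edge of that span, within a point of its end. Halved at the median of their reaction energies, -46.0 kcal/mol, these steps show a median of 45% at the saddle points of the more downhill half and of 46% in the other half: within a point of each other: in this class the two halves do not part; this step is of the less downhill half. Taken class by class, 87 classes computed alike: the classes' saddle points lie at a median of 27% in the third with the most downhill median reaction energies (-107.9 kcal/mol to -31.5 kcal/mol), 39% in the middle third, 51% in the third at the uphill end (-9.5 kcal/mol to +39.7 kcal/mol); this step's class, at -46.0 kcal/mol, belongs to the first third; for related steps textbooks know this direction, the more downhill the earlier the saddle point, as the Hammond postulate. In this step's class the bonds have come within one point of the class's median in eight of ten or more of the steps: so much to allow for on a next step of the class.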